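Which groups sit on the reacting atoms? In the reaction as drawn, `CC(=O)c1ccccc1-[c:3]1[n:8][n:9][n:2](C)[n:1]1>>CC(=O)c1ccccc1[C:3]#[N+:1][N-:2]C.[N:8]#[N:9]`, C3 carries a benzene ring and N2 carries a methyl group. The step drawn here, read from left to right, is a loss of dinitrogen from a 2-substituted tetrazole to a nitrile imine.

What is the reactant? The structure `CC(=O)c1ccccc1-[c:3]1[n:8][n:9][n:2](C)[n:1]1` holds a five-membered ring of one carbon and four nitrogen atoms, linked by a single bond to a benzene ring. The benzene carbon next to that link bears an acetyl group, whose carbonyl carbon stands three bonds from C3. Round the five-membered ring the atoms stand in the order C3, N8, N9, N2, N1, and N1 closes the ring back to C3. N1, N8 and N9 carry no substituent, and the reactant is drawn without formal charges.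

Which bonds break? Two bonds break, C3-N8 and N2-N9. They are the two links that tie N8 and N9 to the rest of the ring, and N8 and N9 stay bonded to each other.

What stands on the product side? The structure `[N:8]#[N:9]` is dinitrogen, and N8-N9 is drawn there as a triple bond. In `C[N-:2][N+:1]#[C:3]c1ccccc1C(C)=O` the five-membered ring is gone and an open chain of C3, N1 and N2 stands in its place. C3-N1 is drawn there as a triple bond, N1 has a formal positive charge, and N2 has a formal negative charge.

As its zero a barrier has the reactant at its lowest located minimum; every structure stays as optimised in the gas phase; a solvent model changes the energy alone; one level serves throughout, B3LYP-D3(BJ)/def2-SVP, and the energies are electronic. For this step the calculation gives a barrier of 46.7 kcal/mol in a conductor-like polarizable continuum model of acetonitrile and of 47.7 kcal/mol in the SMD (solvation model based on density) continuum model of acetonitrile; that makes a shift of +1.0 kcal/mol. Taking the 274 counted steps of the class together, a median shift of +1.1 kcal/mol is found, and a span of +0.7 kcal/mol to +1.3 kcal/mol for eight of ten; this step is one of the counted; it lies within that span. Should a further step of the class come up, the barrier in the conductor-like model of acetonitrile plus 1.1 kcal/mol serves as the estimate of the one in the SMD model of acetonitrile, in most cases within 0.4 kcal/mol, the span's greatest distance from the median; the margin takes up the spread of the shift: how near a continuum model comes to a real solvent is another matter. Taking this step as the case, 46.7 kcal/mol plus 1.1 kcal/mol is 47.8 kcal/mol, and the calculation in the SMD model of acetonitrile has 47.7 kcal/mol, so that 0.1 kcal/mol lies between the two, inside the margin; the barrier in the conductor-like model of acetonitrile, left as it is, lies 1.0 kcal/mol from the value computed in the SMD model of acetonitrile.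

How often such an estimate holds was counted on some computed cases of the class; for further cases it may hold less often.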